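`C[B:2](C)[CH2:9][C:3](c1cccc([N+](=O)[O-])c1)=[O:5]`

Which bonds have to be made and broken? Read B2-O5 and B2-C9 off this reaction: `C[B:2](C)[CH2:9][C:3](c1cccc([N+](=O)[O-])c1)=[O:5]>>C[B:2](C)[O:5][C:3](c1cccc([N+](=O)[O-])c1)=[CH2:9]`. As drawn, from left to right, this step is a 1,3-shift of boron from carbon to oxygen in an alpha-boryl ketone.

So what do you have on the left? The reactant is a ketone. Its carbonyl carbon, C3, carries a double bond to O5, a single bond to the methylene carbon C9 and a single bond to an aryl ring. That ring is a benzene ring with a nitro group in the meta position to the ring carbon that joins it to the ketone. The nitro group is drawn with a formal positive charge on nitrogen and a formal negative charge on one of its oxygens.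

What sits on boron? B2 carries two methyl groups, and its third bond goes to C9. C9 therefore stands between boron and the carbonyl carbon, and it bears two hydrogens besides. Count along the chain B2, C9, C3, O5: you get four atoms, with boron at one end and oxygen at the other. In the reactant, boron and oxygen share no bond.

Now the changes, bond by bond. B2-O5 forms. B2-C9 breaks. C9-C3 rises to a double bond. C3-O5 drops to a single bond. Which groups carry none of these changes? The two methyl groups on B2, the aryl ring on C3 and the nitro group on that ring.

And the product? O5 now links boron to C3, B2 bears O5 in place of C9, and a double bond joins C3 to C9, which is a methylene end with its two hydrogens.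

In this class one molecule passes through the saddle point; level, geometries and harmonic frequencies: B3LYP-D3(BJ)/def2-SVP, gas phase; both barriers count from the reactant at its lowest located minimum. Vibrations keep half a quantum each even at absolute zero: the zero-point energy; its change on the way to the saddle point goes into the barrier. A correction of -0.2 kcal/mol leads from 10.8 kcal/mol in electronic energy to 10.6 kcal/mol with zero-point energy. 59 reactions counted for the class: a median correction of -0.8 kcal/mol, four in five between -2.0 kcal/mol and -0.1 kcal/mol. What to try on a further reaction of the class: take off 0.8 kcal/mol, allow a margin of 1.2 kcal/mol; at least four cases in five stayed inside that. Here: 10.0 kcal/mol with the median correction, 10.6 kcal/mol by the calculation: 0.6 kcal/mol apart, inside the margin.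

How often such an estimate holds was counted on some computed cases of the class; for further cases it may hold less often.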